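The forecaster thought at once of the methoxy oxygen, and it reasoned that a lone pair on that oxygen would fill the empty orbital of the neighbouring carbene carbon. The step as drawn is `C[C:7][O:3]C.C[SiH:4](C)c1cccnc1>>C[C@@H:7]([O:3]C)[Si:4](C)(C)c1cccnc1`. As drawn, from left to right, this step is an insertion of a singlet carbene into the Si-H bond of a hydrosilane. Partner A is `C[C:7][O:3]C`, which bears O3 and C7, and partner B is `C[SiH:4](C)c1cccnc1`, which bears Si4 and H4. C7 carries a methyl group and the oxygen O3, which carries a second methyl group. Si4 carries two methyl groups, a pyridyl ring and H4. Two bonds form and one breaks: C7-Si4 and C7-H4 form, and Si4-H4 breaks.

The forecaster reasoned that a carbene stabilized in this way would be much less electrophilic than an unstabilized one. Its attack on the silicon-hydrogen bond should therefore cost real energy. Against that cost, the forecaster judged the silicon-hydrogen bond to be weak, and it expected that bond to give up its hydrogen readily. The forecaster argued that two strong bonds would be gained for one weak one, and that the step should release a great deal of energy. The transition state should then come early. At that point H4 should be only partly transferred. Si4-H4 would be somewhat stretched, and C7-H4 would still be long.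

Now to the calculation. Energies are given in electronic energy at ωB97M-V/def2-TZVP//B3LYP-D3(BJ)/def2-SVP in the gas phase, unless something else is named, and a barrier is counted from the separated molecules. The reaction as a whole comes with a reaction energy in electronic energy between the separate, relaxed molecules of the two sides at ωB97M-V/def2-TZVP//B3LYP-D3(BJ)/def2-SVP in the gas phase that comes to -73.5 kcal/mol. Two barriers describe the passage between the two sides. One is a barrier in electronic energy above the complex of the two partners at ωB97M-V/def2-TZVP//B3LYP-D3(BJ)/def2-SVP in the gas phase that comes to 2.1 kcal/mol. The other is a barrier in electronic energy above the separated molecules at ωB97M-V/def2-TZVP//B3LYP-D3(BJ)/def2-SVP in the gas phase that comes to -2.2 kcal/mol. The blind forecast of 9.0 kcal/mol for the barrier in electronic energy above the separated molecules at ωB97M-V/def2-TZVP//B3LYP-D3(BJ)/def2-SVP in the gas phase was 11.2 kcal/mol too high. The separated molecules first bind to a complex that lies 4.3 kcal/mol below them; the saddle point lies above that complex and below the separated molecules: hence the minus sign.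

What does the saddle point look like? It is a genuine one, with a single imaginary frequency of 91i cm-1. C7-Si4 makes up 77% of the stretching of the three forming and breaking bonds in the imaginary mode, and C7-H4 makes up 23% of the stretching of the three forming and breaking bonds in the imaginary mode. For the carbon-hydrogen bond, the path offers a C7-H4 distance of 1.11 Å at the product end of the path, and the saddle point stands at a C7-H4 distance of 2.14 Å at the transition state. The forecast of 1.52 Å for C7-H4 was 0.62 Å too short. The silicon-hydrogen bond goes from an Si4-H4 distance of 1.50 Å at the reactant end of the path to an Si4-H4 distance of 1.52 Å at the transition state. The forecast of 1.70 Å for Si4-H4 was 0.18 Å too long. The carbon-silicon bond goes from a C7-Si4 distance of 2.47 Å to a C7-Si4 distance of 1.91 Å at the product end of the path.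

What does it cost to bring the partners into this geometry? The electronic distortion energy of partner A at B3LYP-D3(BJ)/def2-SVP in the gas phase, 0.4 kcal/mol, is smaller than that of partner B, 6.6 kcal/mol. Set against these two costs stands an electronic interaction energy of -10.9 kcal/mol between the two distorted partners at the transition state at B3LYP-D3(BJ)/def2-SVP in the gas phase.

How has the electron distribution shifted by this point? By bond order is meant the Wiberg bond order in the IAO basis, by charge the IAO charge, at B3LYP-D3(BJ)/def2-SVP. Partner A has given up 0.06 e of charge at the transition state, and partner B has taken up 0.06 e of charge at the transition state. The carbene carbon starts as C7 with a charge of 0.00 e at the reactant end of the path and stands at the saddle point as C7 with a charge of 0.03 e at the transition state. The migrating hydrogen starts as H4 with a charge of -0.17 e at the reactant end of the path and stands at the saddle point as H4 with a charge of -0.15 e at the transition state.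

The remaining question is how far each of the three bonds has come. The saddle point carries C7-Si4 with a bond order of 0.25, C7-H4 with a bond order of 0.10 and Si4-H4 with a bond order of 0.80. C7-Si4 has covered 30% of the way to its product bond order. C7-H4 has covered 11% of the way to its product bond order, and Si4-H4 has covered 12% of the way to its product bond order. At the transition state, C7-Si4 is further along than C7-H4. On average the three forming and breaking bonds stand at 18% of their change in bond order at the transition state, and the structure has a synchronicity of 0.66 at the transition state. The blind forecast that the transition state would be early holds: this is an early transition state.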